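`c1coc(/[CH:3]=[CH:2]/[CH2:4][N:1]=[N+:7]=[N-:9])c1`

Reading the left side as drawn: a furan ring stands on C3, one end of the C2-C3 double bond, joined through the ring carbon next to the ring oxygen, and the azide group stands on the methylene carbon C4, attached by N1: `c1coc(/[CH:3]=[CH:2]/[CH2:4][N:1]=[N+:7]=[N-:9])c1>>c1coc([C@@H:3]([N:9]=[N+:7]=[N-:1])[CH:2]=[CH2:4])c1`.

The step drawn here, read from left to right, is a [3,3]-sigmatropic shift of an allylic azide (Winstein rearrangement).

Note to self on the rest of the reactant: the double bond is drawn trans, C3 and C2 carry one hydrogen each, and C4 carries two. The azide is a chain of three nitrogens, N1, N7 and N9, with the formal positive charge on the central N7 and the formal negative charge on the free end, N9. Two bonds to nitrogen are involved: N9-C3 forms and N1-C4 breaks. C4-C2 rises to a double bond, and C2-C3 drops to a single bond. What is new in the product, `[CH2:4]=[CH:2][C@H:3]([N:9]=[N+:7]=[N-:1])c1ccco1`: C3 is a stereocentre bearing the furan ring, a hydrogen, N9 and a vinyl group, C4 is the methylene end of that vinyl group, and N1 is the free end of the azide, with the formal negative charge.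

B3LYP-D3(BJ)/def2-SVP, gas phase, for energies, geometries and harmonic frequencies alike; in this class one molecule passes through the saddle point, and both barriers count from the reactant at its lowest located minimum.

At absolute zero the vibrations still hold energy, the zero-point energy; its change up to the saddle point corrects the electronic barrier.

With zero-point energy the barrier of this step reads 23.8 kcal/mol, in electronic energy 25.2 kcal/mol: they differ by the correction, -1.4 kcal/mol.

Among 71 steps of this class the correction runs from -1.6 kcal/mol to -1.1 kcal/mol in four cases of five, with -1.4 kcal/mol as its median; the step told here lies inside that range.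

With only the electronic barrier of a further step in hand: take off 1.4 kcal/mol, keep 0.3 kcal/mol as margin; at least four of five counted steps lay inside.

Here: 23.8 kcal/mol with the median correction, 23.8 kcal/mol by the calculation: 0.0 kcal/mol apart, inside the margin.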